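Let us put the step on the board and read it as drawn: `c1csc(/[CH:6]=[CH:1]/[CH:7]=[CH2:9])c1.CC(=O)OC[CH:2]=[O:5]>>CC(=O)OC[C@@H:2]1[C@H:6](c2cccs2)[CH:1]=[CH:7][CH2:9][O:5]1`. One end of the diene, C6, carries the thienyl group, and the other end, C9, is a bare methylene. On the other partner, the aldehyde carbon C2 bears the acetoxymethyl group and is double-bonded to O5. Now we compare the two sides. C6-C2 forms and C9-O5 forms, so a six-membered ring closes with O5 in it. C1-C7 rises to a double bond. C6-C1 drops to a single bond, C7-C9 drops to a single bond, and C2-O5 drops to a single bond.

The step drawn here, read from left to right, is a hetero-Diels-Alder reaction of a diene with a heterodienophile.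

How high should the climb be? The forecaster judged that an unactivated carbonyl partner would be sluggish. It reasoned that the carbon-oxygen pi bond would be strong and that the oxygen end would be a poor nucleophile toward the diene. The forecaster expected the ester group and the thienyl group each to help, and it placed the barrier below that of a plain aldehyde with butadiene on those grounds.

And where should the step end? The forecaster reasoned that pi bonds would be traded for new sigma bonds, with a clear gain in energy. It argued that the strong carbonyl pi bond would make that gain smaller than in an all-carbon case. The lost conjugation between the thienyl ring and the diene should cost something as well.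

Now we fix our terms. The setting, unless another is named: electronic energy, ωB97M-V/def2-TZVP//B3LYP-D3(BJ)/def2-SVP, the gas phase, with a barrier measured from the separated molecules. The calculation gives a barrier of 23.5 kcal/mol in electronic energy above the separated molecules at ωB97M-V/def2-TZVP//B3LYP-D3(BJ)/def2-SVP in the gas phase. The blind forecast of 25.0 kcal/mol for the barrier in electronic energy above the separated molecules at ωB97M-V/def2-TZVP//B3LYP-D3(BJ)/def2-SVP in the gas phase came out 1.5 kcal/mol too high, which counts as a hit.

Next we keep the geometries and change only the level. The barrier in electronic energy above the separated molecules in the gas phase, always with the saddle point and the minima on both sides as optimised at B3LYP-D3(BJ)/def2-SVP, comes to 18.5 kcal/mol at B3LYP-D3(BJ)/def2-SVP, 23.3 kcal/mol at B3LYP-D3(BJ)/def2-TZVP, 19.3 kcal/mol at M06-2X/6-31G(d), 25.6 kcal/mol at ωB97X-D/def2-TZVP and 23.5 kcal/mol at ωB97M-V/def2-TZVP. We can set each of these against the value at the level of the geometries. In electronic energy in the gas phase, the change from B3LYP-D3(BJ)/def2-SVP to B3LYP-D3(BJ)/def2-TZVP//B3LYP-D3(BJ)/def2-SVP raises the barrier, counted from the separated molecules, by 4.8 kcal/mol. Next, in electronic energy in the gas phase, the change from B3LYP-D3(BJ)/def2-SVP to M06-2X/6-31G(d)//B3LYP-D3(BJ)/def2-SVP moves the barrier, counted from the separated molecules, by 0.8 kcal/mol: the two values count as about the same. Finally, in electronic energy in the gas phase, the change from B3LYP-D3(BJ)/def2-SVP to ωB97X-D/def2-TZVP//B3LYP-D3(BJ)/def2-SVP raises the barrier, counted from the separated molecules, by 7.1 kcal/mol.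

That leaves the far side of the saddle point, where the new ring stands. We find a reaction energy that comes to -23.8 kcal/mol in electronic energy between the separate, relaxed molecules of the two sides at ωB97M-V/def2-TZVP//B3LYP-D3(BJ)/def2-SVP in the gas phase. The blind forecast of -20.0 kcal/mol for the reaction energy in electronic energy between the separate, relaxed molecules of the two sides at ωB97M-V/def2-TZVP//B3LYP-D3(BJ)/def2-SVP in the gas phase came out 3.8 kcal/mol too high. Next comes a reaction energy that comes to -18.0 kcal/mol in electronic energy between the minima at the two ends of the path at ωB97M-V/def2-TZVP//B3LYP-D3(BJ)/def2-SVP in the gas phase. We close with a reaction energy that comes to -14.1 kcal/mol in electronic energy between the minima at the two ends of the path at B3LYP-D3(BJ)/def2-SVP in the gas phase.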